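I start from the drawing: `C=C/[CH:4]=[N+:2](/C)[O-:3].C[C:5](C)=[CH2:1]>>C=C[C@@H:4]1[N:2](C)[O:3][C:5](C)(C)[CH2:1]1`. In the first molecule N2 carries the positive charge and bears a methyl group. O3 carries the negative charge. C4 bears one hydrogen and a vinyl group. In the second molecule C5 bears two methyl groups, and C1 is a methylene end. Now the right-hand side. C4-C1 is a new bond. O3-C5 is a new bond. C4-N2 drops to a single bond. C1-C5 drops to a single bond. The product ring has five atoms: C4, N2, O3, C5 and C1. The vinyl group stays on C4.

As drawn, from left to right, this step is a 1,3-dipolar cycloaddition of a nitrone to an alkene.

Three questions stand open. How high is the barrier of this step? How far does that number move when the kind of energy changes? How far does it move when the level changes on the same geometries?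

I need a convention before I can name any energy. Unless something else is named, an energy here is an electronic energy at ωB97M-V/def2-TZVP on geometries from B3LYP-D3(BJ)/def2-SVP in the gas phase and a barrier is counted from the separated molecules. The calculation gives a barrier of 15.8 kcal/mol in electronic energy above the separated molecules at ωB97M-V/def2-TZVP//B3LYP-D3(BJ)/def2-SVP in the gas phase.

Now I go through the kinds of energy, one at a time, starting from that bare electronic value. Zero-point energy is the next term, and I write down a barrier of 17.2 kcal/mol in electronic energy with zero-point energy above the separated molecules at ωB97M-V/def2-TZVP//B3LYP-D3(BJ)/def2-SVP in the gas phase. The barrier, counted from the separated molecules, rises by 1.4 kcal/mol when electronic energy with zero-point energy takes the place of electronic energy at B3LYP-D3(BJ)/def2-SVP in the gas phase.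

Enthalpy comes next, and here I have a barrier of 16.4 kcal/mol in enthalpy above the separated molecules at ωB97M-V/def2-TZVP//B3LYP-D3(BJ)/def2-SVP in the gas phase. The barrier, counted from the separated molecules, moves by 0.6 kcal/mol when enthalpy takes the place of electronic energy at B3LYP-D3(BJ)/def2-SVP in the gas phase: the two values count as about the same.

Then free energy, where I find a barrier of 30.1 kcal/mol in free energy (harmonic, 1 atm) above the separated molecules at ωB97M-V/def2-TZVP//B3LYP-D3(BJ)/def2-SVP in the gas phase. The barrier, counted from the separated molecules, rises by 14.3 kcal/mol when free energy (harmonic, 1 atm) takes the place of electronic energy at B3LYP-D3(BJ)/def2-SVP in the gas phase.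

One step further. The treatment of low modes after Grimme places each vibration's entropy between that of a harmonic oscillator and that of a free rotor, the softer the vibration, the closer to the rotor, while zero-point energy and enthalpy stay harmonic. With that treatment I get a barrier of 30.3 kcal/mol in free energy (low modes after Grimme, 1 atm) above the separated molecules at ωB97M-V/def2-TZVP//B3LYP-D3(BJ)/def2-SVP in the gas phase.

The standard state is the last thing to change. The harmonic treatment now stands at a barrier of 28.2 kcal/mol in free energy (harmonic, 1 M) above the separated molecules at ωB97M-V/def2-TZVP//B3LYP-D3(BJ)/def2-SVP in the gas phase. The treatment of low modes stands at a barrier of 28.4 kcal/mol in free energy (low modes after Grimme, 1 M) above the separated molecules at ωB97M-V/def2-TZVP//B3LYP-D3(BJ)/def2-SVP in the gas phase. The barrier, counted from the separated molecules, rises by 12.6 kcal/mol when free energy (low modes after Grimme, 1 M) takes the place of electronic energy at B3LYP-D3(BJ)/def2-SVP in the gas phase.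

That settles the kinds of energy. Now I hold the geometries fixed and change the level alone. Back to the electronic energy. On the geometries optimised at B3LYP-D3(BJ)/def2-SVP, the saddle point's and those of the minima on both sides, the barrier in electronic energy above the separated molecules in the gas phase comes to 11.7 kcal/mol at B3LYP-D3(BJ)/def2-SVP, 12.2 kcal/mol at M06-2X/6-31G(d), 17.3 kcal/mol at M06-2X/def2-TZVP, 18.6 kcal/mol at ωB97X-D/def2-TZVP and 15.8 kcal/mol at ωB97M-V/def2-TZVP.

I set each one against the level of the geometries. With B3LYP-D3(BJ)/def2-SVP as the reference, M06-2X/6-31G(d)//B3LYP-D3(BJ)/def2-SVP moves the barrier, counted from the separated molecules, by no more than 0.5 kcal/mol, in electronic energy in the gas phase: the two values count as about the same. With B3LYP-D3(BJ)/def2-SVP as the reference, M06-2X/def2-TZVP//B3LYP-D3(BJ)/def2-SVP gives a barrier, counted from the separated molecules, that is 5.6 kcal/mol higher, in electronic energy in the gas phase. With B3LYP-D3(BJ)/def2-SVP as the reference, ωB97X-D/def2-TZVP//B3LYP-D3(BJ)/def2-SVP gives a barrier, counted from the separated molecules, that is 6.9 kcal/mol higher, in electronic energy in the gas phase.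

Where does the step lead? The step has a reaction energy of -14.0 kcal/mol in electronic energy between the minima at the two ends of the path at B3LYP-D3(BJ)/def2-SVP in the gas phase. The path closes with a reaction energy of -22.8 kcal/mol in electronic energy between the minima at the two ends of the path at ωB97M-V/def2-TZVP//B3LYP-D3(BJ)/def2-SVP in the gas phase.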